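`C/[N:1]=[N+:5](\C)[N-:6]C(=O)C(F)(F)F.Cl[C:7]#[CH:4]>>C[N:1]1[N:5](C)[N:6](C(=O)C(F)(F)F)[CH:4]=[C:7]1Cl`

`C/[N:1]=[N+:5](\C)[N-:6]C(=O)C(F)(F)F.C[C:7]#[CH:4]>>C[N:1]1[N:5](C)[N:6](C(=O)C(F)(F)F)[CH:4]=[C:7]1C`

One class holds both reactions shown: taken from left to right as drawn, either one is a 1,3-dipolar cycloaddition of an azimine to an alkyne.

The chloro member and the methyl member share one azimine on the left-hand side, `C/[N:1]=[N+:5](\C)[N-:6]C(=O)C(F)(F)F`: a chain of three nitrogens, in which N1 carries a methyl group and a double bond to N5, N5 carries a methyl group and the positive formal charge, and N6 carries the negative formal charge and a trifluoroacetyl group. Beside it stands a terminal alkyne with the triple bond C7-C4 and a hydrogen on C4: `[CH:4]#[C:7]Cl` in the chloro member, `[CH:4]#[C:7]C` in the methyl member. On the right-hand side of each reaction stands a single neutral molecule, `C[N:1]1[C:7](Cl)=[CH:4][N:6](C(=O)C(F)(F)F)[N:5]1C` for the chloro member and `C[C:7]1=[CH:4][N:6](C(=O)C(F)(F)F)[N:5](C)[N:1]1C` for the methyl member, with a five-membered ring of N1, N5, N6, C4 and C7. In both reactions the bonds N1-C7 and N6-C4 are new on the right-hand side. N1-N5 drops to a single bond, C7-C4 is a double bond there, and the formal charges on N5 and N6 are gone. The one group changed is the one on C7: chlorine in the chloro member, a methyl group in the methyl member. On both sides it sits directly on C7, an atom whose bonds change; on the right-hand side that atom is the ring carbon bonded to N1.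

Only the kind of energy changes; level and medium stay B3LYP-D3(BJ)/def2-SVP and the gas phase; a reaction energy is, for both members, the difference between the separate, relaxed molecules of the two sides, left-hand side subtracted from right-hand side; neither kind of energy has structures of its own: structures and harmonic frequencies are those of B3LYP-D3(BJ)/def2-SVP; lower means further towards the negative; at 1.0 kcal/mol or less apart, two reaction energies are too close to call; the zero-point-corrected energy of a molecule is its electronic energy together with what its harmonic vibrations hold at absolute zero.

The chloro member's reaction energy in electronic energy amounts to -69.6 kcal/mol, the methyl member's to -62.4 kcal/mol; the two differ by 7.2 kcal/mol, with the chloro member the lower.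

For the reaction energy in the zero-point-corrected energy the calculation returns -65.6 kcal/mol for the chloro member and -57.8 kcal/mol for the methyl member: a difference of 7.8 kcal/mol, and the chloro member lies lower.

The difference, the methyl member's reaction energy less the chloro member's, is itself a reaction energy: that of a formal exchange, the methyl member's reaction run forwards and the chloro member's run backwards.

The step from electronic energy to the zero-point-corrected energy changes the reaction energy of the chloro member by +4.0 kcal/mol and that of the methyl member by +4.6 kcal/mol; the difference was +7.2 kcal/mol and becomes +7.8 kcal/mol: a change of 0.6 kcal/mol.

The count for this class covers 570 pairs built from 377 reactions: this change of the kind of energy shifts a reaction energy by 4.0 kcal/mol and the difference within a pair by 0.2 kcal/mol, median sizes; in eight pairs out of ten the difference changes by at most 0.4 kcal/mol; a lower member is named in electronic energy in 447 pairs; in the zero-point-corrected energy that member stays lower in 431, gives way in none, and the call is too close in 16; that count includes this pair.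

Looking ahead to the next pair of this class, the difference in the zero-point-corrected energy can be put equal to the one in electronic energy, a rule that is off by 0.4 kcal/mol or less eight times out of ten; of the 447 ranked pairs the ranking survives in 431; for a single reaction energy the median shift is 4.0 kcal/mol, two times the difference's 0.2 kcal/mol or more; the accuracy of the harmonic treatment is not what these counts test.

Held against that rule, this pair's difference changes by 0.6 kcal/mol, outside the rule's 0.4 kcal/mol; in electronic energy as in the zero-point-corrected energy, the lower reaction energy belongs to the chloro member.

How often such an estimate holds was counted on some computed cases of the class; for further cases it may hold less often.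

With the geometries unchanged, a better level, ωB97M-V/def2-TZVP, gives electronic reaction energies of -66.9 kcal/mol for the chloro member and -59.7 kcal/mol for the methyl member.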